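The one substituent on the reacting atoms of `CN(C)c1ccc([C:1]2=[CH:5][CH2:9][CH2:8]2)cc1>>CN(C)c1ccc([C:1]([CH:5]=[CH2:9])=[CH2:8])cc1` is an aryl group, and it sits on C1. This aryl group is a benzene ring that carries a dimethylamino group para to C1; the nitrogen and its two methyl groups stand outside the reacting atoms. The reactant, `CN(C)c1ccc([C:1]2=[CH:5][CH2:9][CH2:8]2)cc1`, has a four-membered all-carbon ring made up of C1, C5, C9 and C8. C1 bears no hydrogen, C5 bears one, and C9 and C8 are methylene carbons. The ring double bond is C1-C5, and the remaining ring bonds, C5-C9, C9-C8 and C8-C1, are drawn single. C5 and C8 are the two ring neighbours of C1, whereas C9 is the ring atom with no bond to C1. Neither end of C9-C8 belongs to the double bond. The step drawn here, read from left to right, is an electrocyclic ring opening of a cyclobutene. The single bond C9-C8 breaks, and the four-membered ring opens there. C5-C9 rises to a double bond, C1-C8 rises to a double bond, and C5-C1 drops to a single bond. What is new in the product, `[CH2:9]=[CH:5][C:1](=[CH2:8])c1ccc(N(C)C)cc1`, is an open four-carbon chain with two terminal methylene carbons, C8 on C1 and C9 on C5. C1 still bears the aryl group, and C5 keeps its hydrogen. No hydrogen changes its carbon, the two species are isomers, and neither carries a formal charge. The benzene ring and the dimethylamino group are drawn alike on both sides. Counted from the reactant at its lowest located minimum: electronic energies, gas phase, geometries from B3LYP-D3(BJ)/def2-SVP throughout. -0.8 kcal/mol: by so much this step's barrier moves from B3LYP/def2-SVP, 36.3 kcal/mol, to B3LYP-D3(BJ)/def2-SVP, 35.5 kcal/mol. That move has a median of -0.7 kcal/mol in its class (208 steps computed alike) and runs from -1.0 kcal/mol to +0.1 kcal/mol in eight of ten: this step lies inside that span. A next step of this class computed alike: its barrier at B3LYP/def2-SVP plus the class's median, give or take 0.8 kcal/mol, is what to expect at B3LYP-D3(BJ)/def2-SVP: it held in eight of ten or more of these steps. Held against this step: the sum, 35.6 kcal/mol, lies 0.1 kcal/mol from the barrier at B3LYP-D3(BJ)/def2-SVP, 35.5 kcal/mol: inside the allowance.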